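The forecaster could see the structures, the bonds that change, the level of theory and the medium, and it could see no number from the calculation. The reaction as drawn is `C/[CH:1]=[C:9](\N)[CH:7](C)/[C:8](C)=[N:4]\[H]>>C[CH2:1]/[C:9](N)=[CH:7]\C.C[C:8]#[N:4]`. On the left, H4 sits on N4, N4 is double-bonded to C8, C8 is joined to C7, C7 is joined to C9, and C9 is double-bonded to C1. An amino group stands on C9, and C7 and C8 each carry a methyl group. Six atoms make up the ring of the transition state: C1, H4, N4, C8, C7 and C9. In this one step C1-H4 forms, N4-H4 breaks and C7-C8 breaks. C8-N4 rises to a triple bond, C7-C9 rises to a double bond and C9-C1 drops to a single bond. The pieces that leave are the small nitrile `CC#N` and the fragment `C/[CH:7]=[C:9](/N)[CH2:1]C`, which keeps the amino group on C9.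

From these structures the forecaster pictured one smooth motion, with H4 crossing from N4 to C1 as the other bonds shift around the ring. It reasoned that the amino group on C9 would push electron density toward C1 and make C1 a good acceptor for the hydrogen. It argued that N4 should give up H4 easily since a very strong triple bond would be forming. The forecaster thought that losing a stable small nitrile should bring the barrier down somewhat. It judged that breaking a carbon-carbon single bond and moving a hydrogen in a neutral ring would still be costly. The forecaster expected a barrier above that of an ordinary sigmatropic shift and below that of a simple homolysis. The forecaster assumed that a hydrogen transfer in a six-membered ring should be roughly synchronous. C1-H4 was expected to be stretched but substantially formed, and C7-C8 was expected to be clearly elongated. The forecaster pictured the hydrogen about midway across, with the carbon-carbon bond partly broken and the nitrile still unfinished. It concluded that the transition state would be central.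

Now to the calculation, and to the height of the climb. Throughout, energies are given in electronic energy at ωB97M-V/def2-TZVP//B3LYP-D3(BJ)/def2-SVP in the gas phase, unless something else is named, and a barrier is counted from the minimum at the reactant end of the path. In the calculation, the barrier in electronic energy above the minimum at the reactant end of the path in the gas phase, always with the saddle point and the minima on both sides as optimised at B3LYP-D3(BJ)/def2-SVP, comes to 36.3 kcal/mol at B3LYP-D3(BJ)/def2-SVP, 41.5 kcal/mol at M06-2X/def2-TZVP and 42.3 kcal/mol at ωB97M-V/def2-TZVP. The blind forecast of 38.0 kcal/mol for the barrier in electronic energy above the minimum at the reactant end of the path at ωB97M-V/def2-TZVP//B3LYP-D3(BJ)/def2-SVP in the gas phase came out 4.3 kcal/mol too low. Next comes a reaction energy in electronic energy between the minima at the two ends of the path at ωB97M-V/def2-TZVP//B3LYP-D3(BJ)/def2-SVP in the gas phase that comes to 5.7 kcal/mol.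

The structure at the top of the climb carries a single imaginary frequency of 712i cm-1, and the path runs in one stage. Looking at that motion, of the stretching of the three forming and breaking bonds in the imaginary mode, N4-H4 makes up 57%. On the same count, of the stretching of the three forming and breaking bonds in the imaginary mode, C7-C8 makes up 9%.

Now the distances around the ring. The bond that H4 leaves goes from an N4-H4 distance of 1.03 Å at the reactant end of the path to an N4-H4 distance of 1.53 Å at the transition state. For the new bond on carbon, the path ends with a C1-H4 distance of 1.10 Å at the product end of the path and passes through a C1-H4 distance of 1.25 Å at the transition state. The forecast of 1.45 Å for C1-H4 came out 0.20 Å too long. The carbon-carbon bond of the ring goes from a C7-C8 distance of 1.54 Å at the reactant end of the path to a C7-C8 distance of 1.86 Å at the transition state. For the breaking bond, the forecast of 2.10 Å for C7-C8 came out 0.24 Å too long.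

A chemist wants the electrons too, and here charges are IAO charges and bond orders are Wiberg bond orders in the IAO basis, at B3LYP-D3(BJ)/def2-SVP. The travelling hydrogen goes from H4 with a charge of 0.23 e at the reactant end of the path to H4 with a charge of 0.19 e at the transition state. The carbon receiving it goes from C1 with a charge of -0.24 e at the reactant end of the path to C1 with a charge of -0.27 e at the transition state.

At the top of the climb the hydrogen sits between C1-H4 with a bond order of 0.59 and N4-H4 with a bond order of 0.30. The skeleton shows C7-C8 with a bond order of 0.56 and C8-N4 with a bond order of 2.33. The remaining pair of the ring has C7-C9 with a bond order of 1.25 and C9-C1 with a bond order of 1.20. Put as progress, C1-H4 stands at 63% of its change in bond order. For the bond that H4 leaves, N4-H4 stands at 67% of its change in bond order. Around at the skeleton, C7-C8 stands at 41% of its change in bond order. At the transition state, C1-H4 is further along than C7-C8. The step is thus less synchronous than the forecaster assumed. Over the whole ring, on average the three forming and breaking bonds stand at 57% of their change in bond order at the transition state. On the place of the saddle point along the path, the blind forecast that the transition state would be central holds: the transition state is central.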